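`O=[C:11]1[O:8][C@@H:2]2[CH:5]=[CH:9][C@@:6]1(C(F)(F)F)[C:3](c1cccs1)=[CH:10]2`

Notes to self on losing the lactone bridge. Start at the bridgeheads of the reactant. C6 carries the trifluoromethyl group and is bonded to the lactone carbonyl carbon C11. C2 carries one hydrogen and the ring oxygen O8. C3, bonded to C6, bears the thiophene ring and is double-bonded to C10, which is bonded to C2. C5, C9 and C10 carry one hydrogen each. Three bridges join C2 and C6: the lactone bridge through O8 and C11, the alkene bridge through C5 and C9, and the alkene bridge through C3 and C10.

The step as drawn: `O=[C:11]1[O:8][C@@H:2]2[CH:5]=[CH:9][C@@:6]1(C(F)(F)F)[C:3](c1cccs1)=[CH:10]2>>O=[C:11]=[O:8].FC(F)(F)[c:6]1[cH:9][cH:5][cH:2][cH:10][c:3]1-c1cccs1`.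

The step drawn here, read from left to right, is a retro-Diels-Alder loss of carbon dioxide from the bicyclic adduct of a 2-pyrone and an alkyne.

Two bonds break, C6-C11 and C2-O8, and no bond forms as drawn. These two bonds tie the lactone bridge to the bridgeheads. O8-C11 rises to a double bond, and C11 leaves with O8 and its carbonyl oxygen as carbon dioxide. The trifluoromethyl group stays on C6 and the thiophene ring stays on C3. The all-carbon ring of the reactant has six members, and it stays whole: in the product it is a benzene ring with those two groups on neighbouring carbons. What stays open is how high the climb goes and where its top lies.

For the numbers from here on, what follows is electronic energy at B3LYP-D3(BJ)/def2-SVP in the gas phase wherever nothing else is named, with each barrier counted from the minimum at the reactant end of the path. Bond orders are Wiberg bond orders in the IAO basis and charges are IAO charges.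

Watching C6-C11 and C2-O8, at 27% of the stretch of the path in which the bonds change the electronic energy at B3LYP-D3(BJ)/def2-SVP in the gas phase is 12.7 kcal/mol above the minimum at the reactant end of the path, with C6-C11 at 1.74 Å (bond order 0.69), C2-O8 at 1.83 Å (0.56).

Where does the transition state lie? The transition state comes at 35% of the stretch of the path in which the bonds change.

How far have the bond changes come there? Judged by how far the bond changes have come, the transition state is early.

And how high is the climb? The calculation finds a barrier in electronic energy above the minimum at the reactant end of the path at B3LYP-D3(BJ)/def2-SVP in the gas phase that comes to 13.7 kcal/mol. Right beside it stands a barrier in electronic energy above the minimum at the reactant end of the path at ωB97M-V/def2-TZVP//B3LYP-D3(BJ)/def2-SVP in the gas phase that comes to 18.8 kcal/mol.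

In the calculation, the path runs in one stage.

Back to C6-C11 and C2-O8 once more: at 77% of the stretch of the path in which the bonds change the electronic energy at B3LYP-D3(BJ)/def2-SVP in the gas phase is 9.1 kcal/mol below the minimum at the reactant end of the path, with C6-C11 at 2.19 Å (bond order 0.17), C2-O8 at 2.22 Å (0.06).

The point at 77% of that stretch is not the path's end: its energy stands 45.5 kcal/mol above the minimum at the product end of the path. The step as a whole comes out with a reaction energy in electronic energy between the minima at the two ends of the path at B3LYP-D3(BJ)/def2-SVP in the gas phase that comes to -54.6 kcal/mol.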